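Which bonds change in the step `Clc1ccc(/[CH:5]=[CH:3]/[CH2:4][O:2][C:6]#[N:1])cc1>>Clc1ccc([C@@H:5]([N:1]=[C:6]=[O:2])[CH:3]=[CH2:4])cc1`, and what barrier does the calculation give for it?

N1-C5 has to form and O2-C4 has to break. As drawn, from left to right, this step is a [3,3]-sigmatropic rearrangement of an allylic cyanate or thiocyanate to an isocyanate or isothiocyanate.

The reactant is `[N:1]#[C:6][O:2][CH2:4]/[CH:3]=[CH:5]/c1ccc(Cl)cc1`. In it, O2 is bonded to C6, the carbon of the cyano group, and to the methylene carbon C4. C6 is triply bonded to the terminal nitrogen N1. C4 bears two hydrogens and is joined to C3. C3 and C5 are the two carbons of a trans double bond, and each carries one hydrogen. C5 also carries a benzene ring with a chlorine para to C5, and neither the bonds of that ring nor the bond to chlorine is among those that change.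

Read along the connections, N1, C6, O2, C4, C3 and C5 form a chain of six atoms, with N1 and C5 at its two ends and O2-C4 at its centre. The new bond N1-C5 joins the two ends, and O2-C4 is lost. At the saddle point these reacting atoms form a ring of six atoms.

Four further bonds change their order. C6-O2 rises to a double bond, C4-C3 rises to a double bond, and C3-C5 drops to a single bond. N1-C6, triple in the reactant, is a double bond in the product `[CH2:4]=[CH:3][C@H:5]([N:1]=[C:6]=[O:2])c1ccc(Cl)cc1`. There C6 bears two double bonds, one to N1 and one to O2, and C4 is a methylene end. C5 now bears a hydrogen, the ring, N1 and C3, and is a stereocentre, drawn as one configuration.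

The geometries come from B3LYP-D3(BJ)/def2-SVP; the barriers, electronic energies in the gas phase, count from the reactant at its lowest located minimum. This step's barrier is 15.4 kcal/mol at B3LYP/def2-SVP and 12.9 kcal/mol at B3LYP-D3(BJ)/def2-SVP: it moves by -2.5 kcal/mol. Its class, 165 steps computed alike, has a median of -1.8 kcal/mol for that change, with eight of ten from -2.7 kcal/mol to -0.8 kcal/mol: this step lies inside that span. A next step of this class computed alike: its barrier at B3LYP/def2-SVP plus the class's median, give or take 1.0 kcal/mol, is what to expect at B3LYP-D3(BJ)/def2-SVP: it held in eight of ten or more of these steps. On this step itself 15.4 kcal/mol with the median added gives 13.6 kcal/mol, 0.7 kcal/mol from the 12.9 kcal/mol at B3LYP-D3(BJ)/def2-SVP: within that allowance; with nothing added the two barriers lie 2.5 kcal/mol apart; this step is one of the 165 steps counted.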